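The ring of `O=c1[cH:8][cH:5][cH:3][cH:4]o1` offers two reacting carbons: C4 sits next to the ring oxygen and C8 next to the ring carbonyl carbon. The alkene partner is `[CH2:2]=[C:1](C)C(=O)N(C)C` in one reaction and `[CH2:2]=[C:1](C)C` in the other. In both, C2 is an unsubstituted methylene end, and C1 carries one methyl group and one further group. The dimethylcarbamoyl member runs as `O=c1o[cH:4][cH:3][cH:5][cH:8]1.CN(C)C(=O)[C:1](C)=[CH2:2]>>CN(C)C(=O)[C@:1]1(C)[C@H:4]2OC(=O)[C@H:8]([CH:5]=[CH:3]2)[CH2:2]1`, and the methyl member as `O=c1o[cH:4][cH:3][cH:5][cH:8]1.C[C:1](C)=[CH2:2]>>C[C:1]1(C)[C@H:4]2OC(=O)[C@H:8]([CH:5]=[CH:3]2)[CH2:2]1`.

Two bonds form in each reaction, C8-C2 and C4-C1. C2-C1 drops to a single bond. In the ring, C8-C5 and C3-C4 drop to a single bond, and C5-C3 rises to a double bond.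

What has been changed? The further group on C1 is a methyl group in one member and a dimethylcarbamoyl group in the other. It stands directly on an atom that forms a new bond.

What should that change do? From these structures the forecaster reasoned that the frontier orbitals of the ring and the methyl-bearing alkene would be poorly matched. It expected the two methyl groups on C1 to press against C4 and to offer only a small raising of the alkene orbitals. A carbonyl on C1 should conjugate with the alkene. The forecaster judged the amide group a mild acceptor, and it thought the empty orbital of the alkene would sit lower. The forecaster assumed that the larger group would bring only a small penalty. It concluded that the dimethylcarbamoyl member would react more easily, and it guessed a size for the gap between the two barriers.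

What follows is electronic energy at ωB97M-V/def2-TZVP on geometries from B3LYP-D3(BJ)/def2-SVP in the gas phase wherever nothing else is named, with each barrier counted from the separated molecules. The blind forecast that the dimethylcarbamoyl member would have the lower barrier holds: the barrier in electronic energy above the separated molecules at ωB97M-V/def2-TZVP//B3LYP-D3(BJ)/def2-SVP in the gas phase for the dimethylcarbamoyl member, 21.5 kcal/mol, is lower than that for the methyl member, 22.9 kcal/mol. On the size of the gap, the blind forecast of 3.0 kcal/mol for the gap by which the dimethylcarbamoyl member would lie below the other, both barriers taken in electronic energy above the separated molecules at ωB97M-V/def2-TZVP//B3LYP-D3(BJ)/def2-SVP in the gas phase, came out 1.6 kcal/mol too large, which counts as a hit.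

What does the group on C1 do to the barrier, read from one member to the other? The barrier in electronic energy above the separated molecules at ωB97M-V/def2-TZVP//B3LYP-D3(BJ)/def2-SVP in the gas phase of the dimethylcarbamoyl member lies 1.4 kcal/mol below that of the methyl member.

How far has each new bond come at the transition state? Bond orders are Wiberg bond orders in the IAO basis, at B3LYP-D3(BJ)/def2-SVP. The bond on the changed atom is C4-C1, and its partner is C8-C2. For the dimethylcarbamoyl member, C8-C2 and C4-C1 are about equally far along at the transition state of the dimethylcarbamoyl member. In the methyl member, C8-C2 and C4-C1 are about equally far along at the transition state of the methyl member. Along the path, the transition state is early in both members. The two members are about the same in the mean share of their change in bond order that the two forming bonds have made, the share of its change in bond order that C8-C2 has made, the share of its change in bond order that C4-C1 has made and the synchronicity, all at the transition state.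

Where does the step end? In the bridged products, the reaction energy in electronic energy between the separate, relaxed molecules of the two sides at ωB97M-V/def2-TZVP//B3LYP-D3(BJ)/def2-SVP in the gas phase for the methyl member, -29.2 kcal/mol, and that for the dimethylcarbamoyl member, -29.5 kcal/mol, are about the same.

One comparison remains, and it returns to the barriers: the barrier in electronic energy above the separated molecules at B3LYP-D3(BJ)/def2-SVP in the gas phase for the dimethylcarbamoyl member, 17.3 kcal/mol, is lower than that for the methyl member, 18.5 kcal/mol.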